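In `COc1ccc([N:1]2[C:3](=O)[CH2:5][C:7]2(C)C)cc1>>COc1ccc([N:1]=[C:3]=O)cc1.C[C:7](C)=[CH2:5]`, the bonds to account for are C5-C3 and C7-N1, and each of them breaks. As drawn, from left to right, this step is a [2+2] cycloreversion of a beta-lactam to an alkene and an isocyanate.

The left side is a single molecule, a four-membered ring of one nitrogen and three carbons, with an aryl group on the nitrogen. That aryl group is a benzene ring carrying a methoxy group para to the nitrogen.

Now the atoms by label. N1 is the ring nitrogen, bonded to C3, to C7 and to the aryl carbon, and it carries no hydrogen. C3 is the carbonyl carbon, bonded to N1, to C5 and to its oxygen. C5 is a methylene with two hydrogens, lying between C3 and C7. C7 carries two methyl groups and is bonded to C5 and N1.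

The right side has two molecules. One is the aryl isocyanate, with the chain N1, C3, oxygen attached to the aryl carbon through N1. The other is isobutene, with C5 as its terminal methylene and C7 as the carbon bearing the two methyl groups.

On the product side, no new pair of atoms is joined. The new bonds lie between atoms already bonded on the left: N1-C3 rises to a double bond, and C5-C7 rises to a double bond. C3 ends with two neighbours, N1 and its oxygen, each held by a double bond. N1 ends with two neighbours, C3 and the aryl carbon. C7 ends with three carbon neighbours, C5 and the two methyl carbons.

The two levels differ in how the energy is computed, not in the structures: the geometries are those of B3LYP-D3(BJ)/def2-SVP; the comparison is of electronic energies in the gas phase; reaction energies are differences between the separate, relaxed molecules of the two sides. This step's reaction energy reads 11.6 kcal/mol at B3LYP/def2-SVP and 19.7 kcal/mol at B3LYP-D3(BJ)/def2-SVP; that is a shift of +8.1 kcal/mol. Among the 46 steps counted for this class, the shift has a median of +5.2 kcal/mol, eight of ten from +4.4 kcal/mol to +6.2 kcal/mol; not among those counted, this step lies over that span. Given a further step of the class, the reaction energy at B3LYP-D3(BJ)/def2-SVP is estimated as the one at B3LYP/def2-SVP plus 5.2 kcal/mol, allowing 1.0 kcal/mol, that span's farthest reach from its median; that margin is on the change of level alone. For this step the rule yields 11.6 kcal/mol plus 5.2 kcal/mol, that is 16.8 kcal/mol; at B3LYP-D3(BJ)/def2-SVP the calculation gives 19.7 kcal/mol; the two values lie 2.9 kcal/mol apart, outside the margin; without the median shift the two values lie 8.1 kcal/mol apart.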